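`[CH:6]#[N+:9][NH-:1].Fc1c(F)c(F)c([C:4]#[CH:8])c(F)c1F>>Fc1c(F)c(F)c(-[c:4]2[cH:6][n:9][nH:1][cH:8]2)c(F)c1F`

`[CH:6]#[N+:9][NH-:1].CC(C)C[C:4]#[CH:8]>>CC(C)C[c:4]1[cH:6][n:9][nH:1][cH:8]1`

Each of the two reactions drawn here, read from left to right, is a 1,3-dipolar cycloaddition of a nitrile imine to an alkyne.

Both the pentafluorophenyl member and the isobutyl member start from the same nitrile imine, a chain of the three atoms C6, N9 and N1. C6 carries one hydrogen and is triply bonded to N9, which bears the positive formal charge; N9 is singly bonded to N1, which carries one hydrogen and the negative formal charge. The other molecule in each member is a terminal alkyne with the triple bond C4-C8, in which C8 carries a hydrogen and C4 carries the substituent. Two new bonds form in each reaction: C6-C4 joins the carbon end of the nitrile imine to the substituted alkyne carbon, and N1-C8 joins its nitrogen end to the terminal alkyne carbon. No bond breaks in either reaction. C4-C8, C6-N9 and N9-N1 persist as bonds of the new ring.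

The one group that differs stands directly on C4, an atom of the new bond C6-C4. In the pentafluorophenyl member it is a benzene ring joined to C4 through one ring carbon, with fluorine on each of the other five ring carbons. In the isobutyl member it is a methylene carbon joined to C4 and bonded in turn to a carbon with two methyl groups and one hydrogen. Each product is a pyrazole, a five-membered ring of C4, C6, N9, N1 and C8 with its two nitrogens adjacent: N1, C6 and C8 each keep their hydrogen, and C4 bears the pentafluorophenyl group in one product and the isobutyl group in the other.

Every barrier below is computed at B3LYP-D3(BJ)/def2-SVP in the gas phase; both members' barriers are counted from the separated molecules; which barrier is the lower is said only for gaps over 1.0 kcal/mol; no structure is optimised anew for the other kind of energy: geometries and harmonic frequencies are those of B3LYP-D3(BJ)/def2-SVP; zero-point-corrected means that the zero-point energy of the harmonic vibrations is added to the electronic energy.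

The pentafluorophenyl member's barrier stands at 5.2 kcal/mol and the isobutyl member's at 7.8 kcal/mol in electronic energy: the two lie 2.6 kcal/mol apart, and the pentafluorophenyl member has the lower barrier.

The pentafluorophenyl member comes to a barrier of 6.3 kcal/mol in the zero-point-corrected energy, the isobutyl member to one of 8.8 kcal/mol, a gap of 2.5 kcal/mol with the pentafluorophenyl member as the lower.

The barriers move by +1.1 kcal/mol for the pentafluorophenyl member and by +1.0 kcal/mol for the isobutyl member between electronic energy and the zero-point-corrected energy; with its sign, as the isobutyl member's barrier less the pentafluorophenyl member's, the gap reads +2.6 kcal/mol and then +2.5 kcal/mol: a move of 0.1 kcal/mol.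

For the 107 pairs counted in this class, which 111 reactions make up, the sizes of the moves have these medians: 0.9 kcal/mol for a barrier, 0.1 kcal/mol for a gap; for eight of ten gaps the move is 0.2 kcal/mol or less; taken over the 50 pairs whose gap is called in electronic energy: the same order in the zero-point-corrected energy in 50, the other order in none, too close to call in none; the class's count takes in this pair too.

For a further pair of this class, the gap in the zero-point-corrected energy is estimated as the gap in electronic energy, plus or minus 0.2 kcal/mol in eight cases of ten; a barrier by itself moves by 0.9 kcal/mol in the median, at least twice as far as a gap (0.1 kcal/mol); none of these numbers says how accurate the harmonic treatment is.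

For this pair the gap's move is 0.1 kcal/mol: within the 0.2 kcal/mol that covers eight cases of ten; the pair's order holds: the pentafluorophenyl member has the lower barrier in electronic energy and in the zero-point-corrected energy.

How often such an estimate holds was counted on some computed cases of the class; for further cases it may hold less often.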